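`O=[C:2]1[CH2:1][C@@H:7](c2ccccc2F)[O:3]1>>O=[C:2]=[O:3].Fc1ccccc1[CH:7]=[CH2:1]`

`CCC[C@H:7]1[CH2:1][C:2](=O)[O:3]1>>CCC[CH:7]=[CH2:1].O=[C:2]=[O:3]`

Read from left to right, both reactions drawn here are of one class: each is a loss of carbon dioxide from a beta-lactone ([2+2] cycloreversion to an alkene).

One group separates the two starting materials: the 2-fluorophenyl member carries a 2-fluorophenyl ring on C7, and the propyl member carries a straight three-carbon chain on that same atom. Each starting material is a beta-lactone, a four-membered ring made up of C1, C2, O3 and C7. In that ring, C2 is the carbonyl carbon, O3 is the ring oxygen, C1 is a methylene and C7 bears one hydrogen along with the varied group. In both reactions, two ring bonds break: C1-C2 and C7-O3. The bond C1-C7 rises to a double bond, and the bond O3-C2 rises to a double bond too. The varied group stands directly on a reacting atom: C7 is one end of the bond C7-O3. In the 2-fluorophenyl member, the fluorine sits further off, on the aromatic carbon next to the one bonded to C7. The products of each reaction are carbon dioxide, built from C2, O3 and the carbonyl oxygen, and an alkene with C1 as its methylene end and the varied group on C7.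

The geometries come from B3LYP-D3(BJ)/def2-SVP for both kinds of energy, the harmonic frequencies from the same level; the level B3LYP-D3(BJ)/def2-SVP and the gas phase hold for every barrier here; two barriers that lie 1.0 kcal/mol or less apart count as too close to call; the zero of both barriers is the reactant at its lowest located minimum; 298.15 K and 1 atm, ideal gas, are the conditions of the free energies.

In electronic energy the barrier is 32.9 kcal/mol for the 2-fluorophenyl member and 36.0 kcal/mol for the propyl member; the 2-fluorophenyl member's is the lower by 3.1 kcal/mol.

In free energy the calculation gives 30.0 kcal/mol for the 2-fluorophenyl member and 32.6 kcal/mol for the propyl member; between the two lies a gap of 2.6 kcal/mol, the 2-fluorophenyl member being the lower.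

Between electronic energy and free energy the two barriers move by -2.9 kcal/mol (the 2-fluorophenyl member) and -3.4 kcal/mol (the propyl member); the gap between the two, counted as the propyl member's barrier less the 2-fluorophenyl member's, changes from +3.1 kcal/mol to +2.6 kcal/mol, by 0.5 kcal/mol.

Across 196 counted pairs of 106 reactions in this class, the same change of the kind of energy moves a barrier by 3.1 kcal/mol in the median and a pair's gap by 0.3 kcal/mol, sizes without sign; eight of ten gaps move by 0.7 kcal/mol or less; counted over the 151 pairs whose gap is called in electronic energy: the same order in free energy in 142, the other order in none, too close to call in 9; this pair is one of those counted.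

Turning to a further pair of the class, the estimate of the gap in free energy is the gap in electronic energy, to within 0.7 kcal/mol in eight cases of ten; the barriers themselves move at least twice as far: 3.1 kcal/mol in the median against 0.3 kcal/mol; how true the harmonic treatment is lies outside these numbers.

This pair's own move of the gap, 0.5 kcal/mol, lies within the 0.7 kcal/mol of eight in ten; the order of the two holds, with the 2-fluorophenyl member the lower in electronic energy as in free energy.

How often such an estimate holds was counted on some computed cases of the class; for further cases it may hold less often.

The electronic barriers are better taken from ωB97M-V/def2-TZVP, which on the same geometries gives 40.0 kcal/mol for the 2-fluorophenyl member and 40.5 kcal/mol for the propyl member. By those values the two barriers are too close to rank. In free energy, by the same corrections as above, they become 37.1 kcal/mol for the 2-fluorophenyl member and 37.1 kcal/mol for the propyl member, so there the two barriers are too close to rank.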